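A forecaster working blind could see the structures and the list of bonds that change but no number from the calculation. The reaction as drawn is `C[O:7][C@@H:5](C)[C:2](C)(C)[CH2:1]N>>C[O:7][C:2](C)(C)[C@@H:5](C)[CH2:1]N`. In the reactant C2 carries two methyl groups, the aminomethyl carbon C1 and the neighbouring C5. C5 carries one methyl group, one hydrogen and the methoxy oxygen O7. The product has C1 on C5 and O7 on C2. The two groups change places across the C2-C5 bond, which stays intact. Two bonds break, C2-C1 and C5-O7, and two form, C5-C1 and C2-O7. The amino nitrogen, the methyl group on oxygen and the remaining methyl groups stand outside the list of changing bonds.

The forecaster pictured both migrating groups bridging the C2-C5 bond at the same time. It reasoned that this geometry would force a total of four electrons into the bridging regions with poor overlap. The forecaster thought that the migrating carbon would have no lone pair to ease the shift, the help that oxygen could partly give. It judged that the open chain would offer no conjugating group and, mistakenly, that the amino group would be too remote to take part, when the nitrogen is in fact bonded directly to the migrating carbon C1. The forecaster concluded that these costs would fix the barrier and committed to a single figure for it. The forecaster reasoned that the two isomers would lie close in energy because the same two groups merely trade a secondary and a tertiary centre. It expected the transition state to sit about midway, with C1 roughly equidistant from C2 and C5. It expected the breaking C2-C1 to be slightly longer than the forming C5-C1.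

For the height of the step, the level is M06-2X/def2-TZVP//B3LYP-D3(BJ)/def2-SVP in the gas phase and the energies are given in electronic energy, unless something else is named; a barrier is counted from the minimum at the reactant end of the path. Keeping the structures of the saddle point and of the minima on both sides as B3LYP-D3(BJ)/def2-SVP gave them, the barrier in electronic energy above the minimum at the reactant end of the path in the gas phase is 87.1 kcal/mol at B3LYP-D3(BJ)/def2-SVP, 95.0 kcal/mol at ωB97M-V/def2-TZVP and 97.1 kcal/mol at M06-2X/def2-TZVP. The blind forecast of 62.0 kcal/mol for the barrier in electronic energy above the minimum at the reactant end of the path at M06-2X/def2-TZVP//B3LYP-D3(BJ)/def2-SVP in the gas phase lies 35.1 kcal/mol under the calculated value. Between the two isomers the calculation places a -1.5 kcal/mol reaction energy in electronic energy between the minima at the two ends of the path at M06-2X/def2-TZVP//B3LYP-D3(BJ)/def2-SVP in the gas phase.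

Geometry comes next. The two bonds that break start out with C2-C1 measuring 1.56 Å at the reactant end of the path and C5-O7 measuring 1.43 Å. At the saddle point the reacting atoms C1, C2, C5 and O7 form a ring of four atoms. The new contact of the migrating carbon shows C5-C1 measuring 2.20 Å at the transition state. The forecast of 2.03 Å for C5-C1 is 0.17 Å shorter than the calculated value. Its old contact to the neighbouring carbon comes in with C2-C1 measuring 2.26 Å. For this breaking bond, the forecast of 2.08 Å for C2-C1 is 0.18 Å shorter than the calculated value. The two contacts of oxygen stand at C2-O7 measuring 2.32 Å and C5-O7 measuring 2.25 Å. The optimised product has C5-C1 measuring 1.55 Å at the product end of the path and C2-O7 measuring 1.44 Å.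

How far each bond has come is a matter of electron count, and by bond order is meant the Wiberg bond order in the IAO basis, by charge the IAO charge, at B3LYP-D3(BJ)/def2-SVP. Among the bonds that form, the bond order of C5-C1 at the transition state, 0.31, is larger than that of C2-O7, 0.13. Among the bonds that break, the bond order of C5-O7 at the transition state, 0.17, is smaller than that of C2-C1, 0.27. C2-C1 stands at 72% of its change in bond order at the transition state, and C5-O7 stands at 83% of its change in bond order. On the forming side, C5-C1 stands at 32% of its change in bond order, and C2-O7 stands at 12% of its change in bond order. O7 carries a charge of -0.40 e on O7 at the reactant end of the path, then a charge of -0.68 e on O7 at the transition state. C2 carries a charge of 0.02 e on C2 at the reactant end of the path, then a charge of 0.18 e on C2 at the transition state. Along the path C2-C1 changes before C2-O7, and along the path C5-C1 lags behind C5-O7. The path has a single stage. The four forming and breaking bonds have made 50% of their change in bond order on average at the transition state, with a synchronicity of 0.63 at the transition state. As to the look of the saddle point, the blind forecast that the transition state would be central holds: this is a central transition state.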